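`c1ccc([C:1]2=[CH:5][C@H:2]([SiH3:9])[CH:6]=[CH:8]2)cc1`

Si9-C6 has to form and Si9-C2 has to break. You can read both off the drawing: `c1ccc([C:1]2=[CH:5][C@H:2]([SiH3:9])[CH:6]=[CH:8]2)cc1>>c1ccc([C:1]2=[CH:8][C@@H:6]([SiH3:9])[CH:2]=[CH:5]2)cc1`. As drawn, from left to right, this step is a [1,5]-sigmatropic shift of a silyl group around a cyclopentadiene ring. The two sides of this step are mirror images of one molecule, which a drawing without stereo marks does not show: the step is degenerate.

Let us go round the ring as drawn. You have five ring atoms: C1, C5, C2, C6 and C8. C1 carries the phenyl group, C2 carries the silyl group, and C6 is the ring neighbour of C2 that receives the silyl group. In the reactant, C1-C5 and C6-C8 are drawn double. What becomes of them? Look across to the product: C1-C5 drops to a single bond, C6-C8 drops to a single bond, C2-C5 rises to a double bond, and C8-C1 rises to a double bond.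

That leaves you with some open questions. Is there an intermediate on the way from C2 to C6? How long are the two silicon-carbon bonds at the transition state? How far has each one come there?

Take the lengths. The path opens with Si9-C2 at 1.92 Å at the reactant end of the path and closes with Si9-C6 at 1.92 Å at the product end of the path. And at the top of the pass? The optimised structure has 2.16 Å for Si9-C6 and 2.16 Å for Si9-C2 at the transition state.

How far has each bond come? Bond orders are Wiberg bond orders in the IAO basis and charges are IAO charges. Here you meet Si9-C6 with a bond order of 0.43 at the transition state and Si9-C2 with a bond order of 0.43. Si9-C6 has covered 50% of the way to its product bond order, and Si9-C2 has covered 50% of the way to its product bond order.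

What about the ring? On one side you find C2-C5 with a bond order of 1.35 beside C6-C8 with a bond order of 1.35. Around the carbon with the phenyl group you find C8-C1 with a bond order of 1.39 beside C1-C5 with a bond order of 1.39.

Now charge: how is it shared among the atoms that the silyl group moves between? The two ring carbons carry -0.35 e on C2 at the reactant end of the path and -0.15 e on C6. Move along the path and you read -0.24 e on C2 at the transition state and -0.24 e on C6.

Where between reactant and product does this point lie? The saddle point is central, and the path has a single stage.

Now for the energy, and here is the convention: the setting, unless another is named: electronic energy, B3LYP-D3(BJ)/def2-SVP, the gas phase; a barrier is measured from the reactant at its lowest located minimum. How high is the pass? In the calculation, with the saddle point and the minima on both sides kept as optimised at B3LYP-D3(BJ)/def2-SVP, the barrier in electronic energy above the reactant at its lowest located minimum in the gas phase comes to 14.4 kcal/mol at B3LYP-D3(BJ)/def2-SVP, 11.9 kcal/mol at M06-2X/def2-TZVP, 14.7 kcal/mol at ωB97X-D/6-311+G(d,p) and 14.3 kcal/mol at ωB97X-D/def2-SVP.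

Does a surrounding medium move that figure? Here the calculation finds that the barrier, counted from the reactant at its lowest located minimum, moves by 0.3 kcal/mol, which counts as about the same, on the way from the gas phase into the SMD (solvation model based on density) continuum model of acetonitrile, at B3LYP-D3(BJ)/def2-SVP, in electronic energy.

Where does the step end, then? The calculation arrives at a reaction energy between the reactant and the product, each at its lowest located minimum, in electronic energy at B3LYP-D3(BJ)/def2-SVP in the gas phase that comes to 0.0 kcal/mol.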